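Question: what does "the barrier" mean for the step `C[C:9]1=[N+:4]([O-:1])CCC1.c1coc([C:6]#[CH:7])c1>>C[C@:9]12CCC[N:4]1[O:1][CH:7]=[C:6]2c1ccco1`, and how high is it?

C9 carries a methyl group and sits in a five-membered ring with N4. N4 bears O1 and the formal positive charge, and O1 carries the formal negative charge. C7 is the terminal alkyne carbon with its hydrogen, and C6 carries a furan ring. As drawn, C9-C6 and O1-C7 form, C9-N4 drops to a single bond, and C6-C7 drops to a double bond.

The step drawn here, read from left to right, is a 1,3-dipolar cycloaddition of a nitrone to an alkyne.

From the structures one would expect the substituted C9 and the locked ring to make the approach somewhat harder. The forecaster reasoned that the furan ring should narrow the frontier orbital gap of the alkyne. It expected alkynes to react a bit more slowly than alkenes with nitrones. For the whole step, the forecaster reasoned that turning a triple bond and a dipole into two sigma bonds and a double bond should release energy. It expected the weak nitrogen-oxygen single bond of the fused product to take back part of that gain.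

Now for the energies. What follows is electronic energy at ωB97M-V/def2-TZVP on geometries from B3LYP-D3(BJ)/def2-SVP in the gas phase, with each barrier counted from the separated molecules, wherever nothing else is named. The calculation finds a barrier that comes to 11.1 kcal/mol in electronic energy above the separated molecules at ωB97M-V/def2-TZVP//B3LYP-D3(BJ)/def2-SVP in the gas phase. On the height of this saddle point, the blind forecast of 16.0 kcal/mol for the barrier in electronic energy above the separated molecules at ωB97M-V/def2-TZVP//B3LYP-D3(BJ)/def2-SVP in the gas phase came out 4.9 kcal/mol too high.

The same saddle point carries other numbers in other kinds of energy. With zero-point energy the count is a barrier that comes to 12.4 kcal/mol in electronic energy with zero-point energy above the separated molecules at ωB97M-V/def2-TZVP//B3LYP-D3(BJ)/def2-SVP in the gas phase. Enthalpy gives a barrier that comes to 11.8 kcal/mol in enthalpy above the separated molecules at ωB97M-V/def2-TZVP//B3LYP-D3(BJ)/def2-SVP in the gas phase.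

The free energy of activation is the difference in Gibbs free energy between the saddle point and the starting state, the quantity that enters the rate constant of transition state theory. Harmonic free energy gives a barrier that comes to 25.4 kcal/mol in free energy (harmonic, 1 atm) above the separated molecules at ωB97M-V/def2-TZVP//B3LYP-D3(BJ)/def2-SVP in the gas phase. The treatment of the low modes brings a barrier that comes to 26.3 kcal/mol in free energy (low modes after Grimme, 1 atm) above the separated molecules at ωB97M-V/def2-TZVP//B3LYP-D3(BJ)/def2-SVP in the gas phase. A change of standard state brings a barrier that comes to 23.5 kcal/mol in free energy (harmonic, 1 M) above the separated molecules at ωB97M-V/def2-TZVP//B3LYP-D3(BJ)/def2-SVP in the gas phase. Both changes at once give a barrier that comes to 24.4 kcal/mol in free energy (low modes after Grimme, 1 M) above the separated molecules at ωB97M-V/def2-TZVP//B3LYP-D3(BJ)/def2-SVP in the gas phase.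

From where is the barrier counted? The minimum at the reactant end of the path is the complex of the two partners, a starting point of its own. From there the computed electronic count is a barrier that comes to 19.3 kcal/mol in electronic energy above the complex of the two partners at ωB97M-V/def2-TZVP//B3LYP-D3(BJ)/def2-SVP in the gas phase. The free-energy count from that complex is a barrier that comes to 23.0 kcal/mol in free energy (harmonic, 1 atm) above the complex of the two partners at ωB97M-V/def2-TZVP//B3LYP-D3(BJ)/def2-SVP in the gas phase. Counted from the complex of the two partners the barrier in electronic energy at B3LYP-D3(BJ)/def2-SVP in the gas phase is 10.5 kcal/mol higher than counted from the separated molecules. One caution: in a basis of this size each partner borrows the other's basis functions once the two are close, which lowers the complex and the transition state by a few kcal/mol against the separated molecules (basis-set superposition).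

What remains is where the step leads. The path ends with a reaction energy that comes to -40.4 kcal/mol in electronic energy between the minima at the two ends of the path at ωB97M-V/def2-TZVP//B3LYP-D3(BJ)/def2-SVP in the gas phase. The geometry method has a reaction energy that comes to -37.7 kcal/mol in electronic energy between the minima at the two ends of the path at B3LYP-D3(BJ)/def2-SVP in the gas phase. The two sides show a reaction energy that comes to -49.7 kcal/mol in electronic energy between the separate, relaxed molecules of the two sides at ωB97M-V/def2-TZVP//B3LYP-D3(BJ)/def2-SVP in the gas phase. The blind forecast of -37.0 kcal/mol for the reaction energy in electronic energy between the separate, relaxed molecules of the two sides at ωB97M-V/def2-TZVP//B3LYP-D3(BJ)/def2-SVP in the gas phase came out 12.7 kcal/mol too high.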